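Bond to make and bond to break, by their atom labels, in `C/[N:7]=[C:4](\C)[O:8][c:6]1ccccc1Cl>>C[N:7]([C:4](C)=[O:8])[c:6]1ccccc1Cl`: C6-N7 forms, C6-O8 breaks. The step drawn here, read from left to right, is a Chapman rearrangement.

The molecule on the left is an aryl imidate. Its centre is C4, which carries a methyl group, a double bond to N7 and a single bond to O8. N7 carries a methyl group of its own. O8 is the link between C4 and the benzene ring, and it is joined to that ring at C6. The ring has one substituent besides O8: a chlorine atom on the carbon next to C6, in the ortho position. The other four ring carbons carry hydrogen. Neither structure has a formal charge, and no reagent stands on either side of the arrow. The atoms on the left are the atoms on the right in a new arrangement, so the two structures are isomers.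

Four bonds change. C6-N7 forms between the ring carbon and the nitrogen. C6-O8 breaks at that same ring carbon, so C6 changes its partner and keeps its place in the ring. C4-N7 drops to a single bond. O8-C4 rises to a double bond. The methyl groups on C4 and N7, the chlorine and the other ring carbons keep all their bonds as drawn.

The product is a tertiary amide. C4 is now a carbonyl carbon with O8 as its oxygen, and N7 bears three carbon substituents: the acetyl carbon C4, the methyl group and the ring at C6. The chlorine stands ortho to the nitrogen on the ring.

Both barriers count from the reactant at its lowest located minimum, at B3LYP-D3(BJ)/def2-SVP, with geometries and harmonic frequencies of that level, as an ideal gas at 298.15 K and 1 atm; in this class one molecule passes through the saddle point. A Gibbs free energy of activation adds to the electronic barrier the changes in zero-point energy, thermal enthalpy and, times minus the temperature, entropy. A correction of -0.8 kcal/mol leads from 38.9 kcal/mol in electronic energy to 38.1 kcal/mol in free energy. In the 127 reactions counted for this class the median correction is -1.0 kcal/mol, four in five from -1.7 kcal/mol to -0.5 kcal/mol; here it lies inside that range. What to try on a further reaction of the class: take off 1.0 kcal/mol, allow a margin of 0.7 kcal/mol; at least four cases in five stayed inside that. Here: 37.9 kcal/mol with the median correction, 38.1 kcal/mol by the calculation: 0.2 kcal/mol apart, inside the margin.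

How often such an estimate holds was counted on some computed cases of the class; for further cases it may hold less often.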